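`CO[C@@H:7]1[CH:8]=[C:9](C(C)C)[C:5]1=O>>CO/[CH:7]=[CH:8]\[C:9](C(C)C)=[C:5]=O`

`COC(=O)O[C:9]1=[CH:8][C@@H:7](OC)[C:5]1=O>>COC(=O)O[C:9](/[CH:8]=[CH:7]\OC)=[C:5]=O`

Each of the two reactions drawn here, read from left to right, is an electrocyclic ring opening of a cyclobutenone to a vinylketene.

The single change between the two structures lies on C9: the isopropyl member carries an isopropyl group there, joined through carbon, and the methoxycarbonyloxy member carries a methoxycarbonyloxy group, joined through oxygen. Everything else in the drawings is common to both. Each reactant is a four-membered ring of C5, C7, C8 and C9. C5 is the carbonyl carbon, C7 is a stereocentre bearing a methoxy group and a hydrogen, C8 bears a hydrogen, and a double bond joins C8 and C9. The bond changes are the same in both members. C5-C7 breaks, and no new bond forms between atoms that were unconnected. C8-C7 rises to a double bond, C5-C9 rises to a double bond, and C9-C8 drops to a single bond. The varied group therefore stands on an atom that is itself a reacting atom: C9 is bonded directly to C5, one end of the breaking bond, and lies two bonds from C7, the other end. Each product is an open chain, a vinylketene with the varied group on C9 and the methoxy group on C7.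

No lower barrier is named where the two lie within 1.0 kcal/mol; the two barriers have one kind of zero: the reactant at its lowest located minimum; the energies at both levels rest on the geometries optimised at B3LYP-D3(BJ)/def2-SVP; the numbers compared are electronic energies in the gas phase.

The barriers at B3LYP/def2-SVP are 35.9 kcal/mol for the isopropyl member and 37.3 kcal/mol for the methoxycarbonyloxy member; the gap is 1.4 kcal/mol, and the lower barrier is the isopropyl member's.

At B3LYP-D3(BJ)/def2-SVP one finds a barrier of 34.0 kcal/mol for the isopropyl member and of 35.1 kcal/mol for the methoxycarbonyloxy member: the isopropyl member has the lower one, by 1.1 kcal/mol.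

The isopropyl member's barrier moves by -1.9 kcal/mol from B3LYP/def2-SVP to B3LYP-D3(BJ)/def2-SVP, the methoxycarbonyloxy member's by -2.2 kcal/mol: the gap (the methoxycarbonyloxy member's barrier less the isopropyl member's) goes from +1.4 kcal/mol to +1.1 kcal/mol and so moves by 0.3 kcal/mol.

For the 350 pairs counted in this class, which 307 reactions make up, a gap moves by 0.3 kcal/mol in the median where a barrier moves by 0.6 kcal/mol (sizes alone), and by 0.7 kcal/mol or less in eight pairs of ten; 221 of the pairs have a gap that is called at B3LYP/def2-SVP: at B3LYP-D3(BJ)/def2-SVP the order is kept in 211 of these, turned round in none and too close to call in 10; this pair is one of those counted.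

For a further pair of this class, take the gap at B3LYP/def2-SVP as the estimate of the gap at B3LYP-D3(BJ)/def2-SVP, usually to within 0.7 kcal/mol; the barriers themselves move at least twice as far: 0.6 kcal/mol in the median against 0.3 kcal/mol; what is counted is how the change of level carries through a pair, not the error of either level.

The gap of this pair moves by 0.3 kcal/mol, which lies within the 0.7 kcal/mol of eight in ten; the pair's order holds: the isopropyl member has the lower barrier at B3LYP/def2-SVP and at B3LYP-D3(BJ)/def2-SVP.

How often such an estimate holds was counted on some computed cases of the class; for further cases it may hold less often.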